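What did the forecaster think on seeing these two molecules side by side? The forecaster reasoned that a cyano group and a hydrogen would be handed from one molecule to the two alkene carbons of the other. You have the whole step here: `NC(=O)[CH:3]=[CH2:6].N#[C:9][CH2:2][CH3:4]>>[CH2:4]=[CH2:2].N#[C:9][CH:3](C(N)=O)[CH3:6]`. Read it with me. The reactants are `[CH2:6]=[CH:3]C(N)=O` and `[CH3:4][CH2:2][C:9]#N`. The products are `[CH2:4]=[CH2:2]` and `[CH3:6][CH:3]([C:9]#N)C(N)=O`. Which bonds change? H4-C6 forms and C9-C3 forms. C4-H4 breaks and C2-C9 breaks. C2-C4 rises to a double bond, and C3-C6 drops to a single bond. The reacting atoms C2, C4, H4, C6, C3 and C9 form a ring of six atoms at the transition state.

How high did the forecaster think the barrier would be? The forecaster argued that a strong bond between two carbons would have to give up the cyano carbon. It reasoned that an unactivated bond from carbon to hydrogen would have to be given up as well. The forecaster thought that handing over two hydrogens between an alkane and an alkene should be costly enough, and that a carbon group in place of one hydrogen should cost more. Some relief was expected from the pi system of the cyano carbon, which could help it bridge its two partners. The forecaster judged that the amide group would polarise the alkene, but that this polarisation should be of small use to the cyano carbon. It reasoned that the hydrogen goes to the terminal carbon and the cyano group to the carbon next to the amide.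

And where should the hydrogen sit? The forecaster thought that one alkene would simply be exchanged for another, so that the two sides should be close in energy. From this near symmetry it inferred that the hydrogen should lie about equally distant from its two carbons. The forecaster assumed a slight energy cost and a conjugated acceptor, so it expected the hydrogen to stand marginally closer to the accepting carbon. The look of the transition state as a whole was expected to be central.

The RGD1 data set gives the saddle point and the energies: electronic energies at B3LYP-D3/TZVP in the gas phase, each side as the set optimised it, each molecule on its own. Ours, on the set's geometries, are the bond orders (Wiberg, IAO basis) and the IAO charges, at B3LYP-D3(BJ)/def2-SVP. The set assigned the saddle point to this reaction with a trained classifier, and it reports no path followed from it at a DFT level.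

Begin with the hydrogen. At the accepting carbon the optimised structure has H4-C6 measuring 1.28 Å at the transition state. The forecast of 1.34 Å for H4-C6 is 0.06 Å longer than the calculated value and counts as a hit. What about the carbon that gives the hydrogen up? There you find C4-H4 measuring 1.38 Å. On this second distance, the forecast of 1.42 Å for C4-H4 is 0.04 Å longer than the calculated value and counts as a hit.

Now turn to the cyano carbon, which stands between C2 and C3. The geometry shows C9-C3 measuring 1.75 Å and C2-C9 measuring 1.70 Å. The bond orders on the hydrogen's side are H4-C6 with a bond order of 0.53 and C4-H4 with a bond order of 0.41. For the two bonds of the cyano carbon, at the transition state, C9-C3 is further along than C2-C9.

How far has each bond come? For the two forming bonds, H4-C6 stands at 55% of its change in bond order at the transition state, and C9-C3 stands at 63% of its change in bond order. For the two breaking bonds, C4-H4 stands at 57% of its change in bond order, and C2-C9 stands at 32% of its change in bond order. Across the set, the four forming and breaking bonds have made 52% of their change in bond order on average. The same analysis yields a synchronicity of 0.87 at the transition state. As to the look of the saddle point, the blind forecast that the transition state would be central holds: this is a central transition state.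

That leaves the energies. Between the two sides you have a reaction energy that comes to 3.8 kcal/mol. For the way back there is a reverse barrier above the separate products that comes to 59.9 kcal/mol. How high is the forward climb? The calculation gives a 63.7 kcal/mol barrier above the separate reactants. The blind forecast of 85.0 kcal/mol for the barrier lies 21.3 kcal/mol over the calculated value.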